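Question: for the step `[H]/N=[CH:3]\[C@@H:9]1C[C-:6](C)[O+:5]=[N:7]1>>[H]/N=[CH:3]\[C:6]1(C)C[CH:9]=[N:7][O:5]1`, how high is the barrier, how long are the two changing carbon-carbon bonds at the transition state, and where along the path does that transition state lie?

The forecaster's first thought was that the iminomethyl carbon would slide across the five-membered ring as one unit. It pictured that carbon bridging its old and its new ring carbon at the top of the path. The structures as drawn say what has to happen. In the reactant `[H]/N=[CH:3]\[C@@H:9]1C[C-:6](C)[O+:5]=[N:7]1` the carbon C3 hangs on the ring carbon C9, which is bonded to N7. The ring carbon C6 carries the methyl group and a formal negative charge, and its neighbour O5 carries a formal positive charge. In the product `[H]/N=[CH:3]\[C:6]1(C)C[CH:9]=[N:7][O:5]1` no formal charges are left, and C6 bears both the methyl group and the iminomethyl group. C6-C3 forms, C3-C9 breaks, C9-N7 rises to a double bond, and O5-N7 drops to a single bond. The reacting atoms form a ring of four atoms at the transition state.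

The forecaster reasoned that the charge-separated reactant would be poor in stability next to the neutral product. It expected the step to release a great deal of energy. It thought that the carbanionic carbon should be a good nucleophile toward the migrating carbon. It reasoned that the electron pair left at the departure carbon would go into the new double bond to nitrogen, and that the positive charge on oxygen would be quenched in the same motion. The imine on the migrating carbon was thought to spread out whatever charge develops there. From all this the forecaster concluded that the climb should be easy. It also expected the transition state to come early, with the breaking bond stretched only in part and the forming bond still long.

Now the calculation, beginning with geometry. The path itself is simple: the path has a single stage. The saddle point is marked by a single imaginary frequency of 541i cm-1. For the new bond the calculation gives a C6-C3 distance of 2.16 Å at the transition state, against a C6-C3 distance of 1.53 Å at the product end of the path. On this length, the blind forecast of 2.45 Å for C6-C3 at the transition state was 0.29 Å too long. The departing bond starts from a C3-C9 distance of 1.53 Å at the reactant end of the path, and the calculation gives a C3-C9 distance of 1.85 Å at the transition state. On this length, the forecast of 2.05 Å for C3-C9 was 0.20 Å too long.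

The next question is how far the bonding has changed at that geometry. For what follows, charges are IAO charges and bond orders are Wiberg bond orders in the IAO basis, at B3LYP-D3(BJ)/def2-SVP. The calculation gives a bond order of 0.36 for C6-C3 at the transition state and a bond order of 0.59 for C3-C9. Set against the two ends of the path, C6-C3 has made 37% of its change in bond order, and C3-C9 has made 39% of its change in bond order. The neighbouring ring bonds show a bond order of 1.15 for C6-O5 and a bond order of 1.30 for C9-N7. As an average, the two forming and breaking bonds have made 38% of their change in bond order on average. On the position of the saddle point, the blind forecast that the transition state would be early holds: this is an early transition state.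

Last come the energies. As a convention, energies are given in electronic energy at M06-2X/def2-TZVP//B3LYP-D3(BJ)/def2-SVP in the gas phase, unless something else is named, and a barrier is counted from the minimum at the reactant end of the path. From reactant to product the calculation gives a -46.7 kcal/mol reaction energy in electronic energy between the minima at the two ends of the path at M06-2X/def2-TZVP//B3LYP-D3(BJ)/def2-SVP in the gas phase. The climb to the saddle point comes out as a 19.3 kcal/mol barrier in electronic energy above the minimum at the reactant end of the path at M06-2X/def2-TZVP//B3LYP-D3(BJ)/def2-SVP in the gas phase. On the barrier, the blind forecast of 14.0 kcal/mol for the barrier in electronic energy above the minimum at the reactant end of the path at M06-2X/def2-TZVP//B3LYP-D3(BJ)/def2-SVP in the gas phase was 5.3 kcal/mol too low.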